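Two reactions share one azide, `N#CCN=[N+]=[N-]`, and differ in the alkyne that meets it. The benzyl member is drawn as `N#CC[N:7]=[N+:3]=[N-:6].c1ccc(CC[C:4]#[CH:1])cc1>>N#CC[n:7]1[n:3][n:6][cH:1][c:4]1CCc1ccccc1`. The 4-methylphenyl member brings the alkyne `[CH:1]#[C:4]Cc1ccc(C)cc1` to the same azide. In both, C4 and C1 are the two carbons of the triple bond, and C1 is the terminal one. N7 is the azide nitrogen that bears the cyanomethyl group. N7-C4 and N6-C1 are the two new bonds, and they close a five-membered ring.

The varied group stands on C4, an atom that receives a new bond, while the azide stays untouched. In the benzyl member, two methylene groups lie between C4 and a phenyl ring. In the 4-methylphenyl member, one methylene lies between C4 and the ring, which carries a methyl group at its far end.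

The forecaster reasoned that both alkynes should behave as plain alkyl alkynes. The forecaster expected a weak inductive pull from the ring in the 4-methylphenyl member. That pull should make N6-C1 marginally easier to form, and the methyl group should partly offset it. In the benzyl member the ring was expected to have almost no influence on the triple bond. The forecaster reasoned that the 4-methylphenyl group could stabilize the complex slightly more than the transition state, and that this would push its barrier back up. The forecaster concluded that these effects would offset each other and leave the two barriers about the same, with only a residual gap.

The setting, unless another is named: electronic energy, ωB97M-V/def2-TZVP//B3LYP-D3(BJ)/def2-SVP, the gas phase, with a barrier measured from the complex of the two partners. The blind forecast that the two barriers would come out about the same does not hold: the barrier in electronic energy above the complex of the two partners at ωB97M-V/def2-TZVP//B3LYP-D3(BJ)/def2-SVP in the gas phase for the benzyl member, 25.2 kcal/mol, is higher than that for the 4-methylphenyl member, 23.5 kcal/mol. As to the size of the difference, the blind forecast of 0.5 kcal/mol for the gap between the two barriers in electronic energy above the complex of the two partners at ωB97M-V/def2-TZVP//B3LYP-D3(BJ)/def2-SVP in the gas phase came out 1.2 kcal/mol too small. Member against member, the barrier in electronic energy above the complex of the two partners at ωB97M-V/def2-TZVP//B3LYP-D3(BJ)/def2-SVP in the gas phase of the 4-methylphenyl member lies 1.7 kcal/mol below that of the benzyl member.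

The varied group stands on C4. The bond to ask about next is N7-C4, with N6-C1 beside it. In the optimised structures, N7-C4 at the transition state of the benzyl member, 2.29 Å, is longer than N6-C1, 2.07 Å, and N7-C4 at the transition state of the 4-methylphenyl member, 2.28 Å, is longer than N6-C1, 2.07 Å. The bond orders are of Wiberg's kind, in the IAO basis, at B3LYP-D3(BJ)/def2-SVP. The transition state is early in both members. The two members are about the same in the N7-C4 distance, the N6-C1 distance, the share of its change in bond order that N7-C4 has made and the share of its change in bond order that N6-C1 has made, all at the transition state.

At the close of the step, the reaction energy in electronic energy between the minima at the two ends of the path at ωB97M-V/def2-TZVP//B3LYP-D3(BJ)/def2-SVP in the gas phase for the 4-methylphenyl member, -67.9 kcal/mol, is lower than that for the benzyl member, -66.7 kcal/mol. Last comes a barrier of 19.8 kcal/mol in electronic energy above the complex of the two partners at B3LYP-D3(BJ)/def2-SVP in the gas phase for the benzyl member. Beside it stands a barrier of 18.0 kcal/mol in electronic energy above the complex of the two partners at B3LYP-D3(BJ)/def2-SVP in the gas phase for the 4-methylphenyl member.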